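`C=C[N:5]=[N+:2]=[N-:6].FC[C:8]#[CH:7]>>C=C[n:5]1[n:2][n:6][c:8](CF)[cH:7]1`

`C=C[N:5]=[N+:2]=[N-:6].CC(=O)OCC[C:8]#[CH:7]>>C=C[n:5]1[n:2][n:6][c:8](CCOC(C)=O)[cH:7]1`

The two reactions shown share their class: either one, taken from left to right as drawn, is a 1,3-dipolar cycloaddition of an azide to an alkyne.

One swap separates the two: the fluoro member has a fluorine atom where the acetoxymethyl member has an acetoxymethyl group. Left-hand side, both members: the same vinyl azide, with N5 carrying the vinyl group, N2 in the middle with the formal plus charge and N6 at the end with the formal minus charge. Beside it stands a terminal alkyne, where C7 carries the alkyne hydrogen and C8 carries the side chain. In the fluoro member that chain is a methylene with the fluorine on it; in the acetoxymethyl member it is a methylene with the acetoxymethyl group on it. Right-hand side, both members: one neutral molecule, built on a five-membered ring of three nitrogens and two carbons, with no formal charges. Two bonds are new there: N5-C7 and N6-C8. No bond is gone outright as drawn: the pairs C7-C8 and N2-N6 are still bonded, now as ring bonds. Position of the swap, on both sides: the methylene is what touches C8, and the fluorine or the acetoxymethyl group hangs on that methylene, one atom removed from C8.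

Reactants and products keep their gas-phase structures, and the solvent model is applied to these in a single-point calculation; neither the kind of energy nor the level changes: each number is an electronic reaction energy at B3LYP-D3(BJ)/def2-SVP; which member has the lower, that is the more negative, reaction energy is said only for differences above 1.0 kcal/mol; a reaction energy is, for both members, the difference between the separate, relaxed molecules of the two sides, left-hand side subtracted from right-hand side.

Taken in the gas phase, the reaction energy is -74.4 kcal/mol in the fluoro member's case and -73.3 kcal/mol in the acetoxymethyl member's: the fluoro member is lower in reaction energy by 1.1 kcal/mol.

In a conductor-like polarizable continuum model of acetonitrile the fluoro member shows a reaction energy of -75.1 kcal/mol, the acetoxymethyl member one of -75.0 kcal/mol; with a difference of 0.1 kcal/mol no lower member is named.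

On paper, the acetoxymethyl member's reaction forwards and the fluoro member's backwards add up to an exchange, whose energy is the acetoxymethyl member's reaction energy less the fluoro member's.

As the medium changes, the fluoro member's reaction energy shifts by -0.7 kcal/mol, the acetoxymethyl member's by -1.7 kcal/mol; with its sign, the difference is +1.1 kcal/mol before and +0.1 kcal/mol after the change, 1.0 kcal/mol apart.

The count for this class covers 420 pairs built from 327 reactions: signs aside, the median is 1.2 kcal/mol for a reaction energy's shift and 0.4 kcal/mol for a difference's change, and 1.0 kcal/mol bounds the change in eight pairs out of ten; of 264 pairs with a lower member in the gas phase, that member is still the lower in the conductor-like model of acetonitrile in 215, the other one in 1, and the call is too close in 48; this pair was itself counted.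

Given a further pair from this class, estimate the difference in the conductor-like model of acetonitrile by the one in the gas phase; eight times out of ten the two lie within 1.0 kcal/mol; the ranking is kept in 215 of 264 ranked pairs; the 0.4 kcal/mol of a difference compares with 1.2 kcal/mol for a reaction energy on its own: at least double; the 1.0 kcal/mol reflects how the differences scatter, not how accurate the continuum model is.

Held against that rule, this pair's difference changes by 1.0 kcal/mol, within the rule's 1.0 kcal/mol; in the gas phase the lower reaction energy belongs to the fluoro member; in the conductor-like model of acetonitrile the call is too close.

How often such an estimate holds was counted on some computed cases of the class; for further cases it may hold less often.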